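Question: for the loss of ammonia from `CC(N)NCO`, what does the step consist of, and how does its barrier come out at each of the levels applied to it?

Answer. The labelled reaction is `C[CH:6]([NH2:3])[NH:7][CH2:5]O>>C[CH-:6]/[NH+:7]=[CH:5]\O.[NH3:3]`. Read the reactant as drawn. C6 carries a methyl group, the amino nitrogen N3 and the bridging nitrogen N7. On the other side of N7 sits C5, which carries a hydroxyl group and the hydrogen H5. The leaving nitrogen and the hydrogen it takes up are thus held on two different carbons, with N7 between them.

The products are `C[CH-:6]/[NH+:7]=[CH:5]\O` and ammonia, `[NH3:3]`. To reach them, C6-N3 breaks and C5-H5 breaks, while N3-H5 forms. The fragment that remains is drawn with a negative formal charge on C6, a positive formal charge on N7 and a double bond from N7 to C5. All of this happens in the same step, through a single saddle point.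

The saddle point and the minima on both sides of it were optimised at B3LYP-D3(BJ)/def2-SVP; every other level enters as a single point on those geometries. Before any energy, the convention: barriers are counted from the minimum at the reactant end of the path; unless something else is named they are given in electronic energy, in the gas phase, at B3LYP-D3(BJ)/def2-SVP.

Three questions are open. What does the dispersion term do to the barrier of this step? What does the change to ωB97M-V/def2-TZVP do to it? And how high does the barrier stand at each level?

The shifts are taken up at once, starting with the level that keeps the basis set of the geometry and leaves out the dispersion term. For this saddle point, at B3LYP-D3(BJ)/def2-SVP, in electronic energy, the D3(BJ) dispersion term moves the barrier, counted from the minimum at the reactant end of the path, by 0.7 kcal/mol, which counts as about the same.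

Next is the level with another name in both places. Here, going from B3LYP-D3(BJ)/def2-SVP to ωB97M-V/def2-TZVP//B3LYP-D3(BJ)/def2-SVP, in electronic energy in the gas phase, raises the barrier, counted from the minimum at the reactant end of the path, by 5.5 kcal/mol.

Now the barriers themselves, in the same order of levels. For the transfer of H5 to N3 with release of ammonia, the barrier in electronic energy above the minimum at the reactant end of the path in the gas phase, always with the saddle point and the minima on both sides as optimised at B3LYP-D3(BJ)/def2-SVP, comes to 70.8 kcal/mol at B3LYP-D3(BJ)/def2-SVP, 71.4 kcal/mol at B3LYP/def2-SVP and 76.2 kcal/mol at ωB97M-V/def2-TZVP.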